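I start with the drawing. The molecule is `CN(C)C(=O)[C:7]([S:1][CH2:5][CH:4]=[CH2:8])=[CH2:6]`. C7 carries the dimethylamide group. C7 also carries S1 and, by a double bond, the methylene end C6. S1 is joined to the allyl chain at C5. C5 is a methylene carbon bonded to C4, and C4 is double-bonded to the methylene end C8. Apart from hydrogen, none of C4, C5, C6 and C8 carries a group of its own. The one group next to the reacting atoms is the amide on C7, and its nitrogen bears two methyl groups.

Now the step as drawn: `CN(C)C(=O)[C:7]([S:1][CH2:5][CH:4]=[CH2:8])=[CH2:6]>>CN(C)C(=O)[C:7](=[S:1])[CH2:6][CH2:8][CH:4]=[CH2:5]`. I read the labels across. C6-C8 forms. S1-C5 breaks. C7-S1 rises to a double bond. C6-C7 drops to a single bond. C5-C4 rises to a double bond. C4-C8 drops to a single bond. The product is `[CH2:5]=[CH:4][CH2:8][CH2:6][C:7](=[S:1])C(=O)N(C)C`, with the dimethylamide group still on C7. I walk the atoms S1, C5, C4, C8, C6, C7 and return to S1. That gives a ring of six atoms at the transition state.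

Where is the fork? It is not in the bonds: both paths form C6-C8 and break S1-C5. The paths differ by name. On the boat path the six atoms lie roughly as in the boat form of cyclohexane. On the chair path they lie roughly as in the chair form.

What would one expect from the structures alone? The forecaster expected that the chair path would have the lower barrier. It reasoned that a chair would keep the forming and breaking bonds staggered. It reasoned that a boat would impose eclipsing. It thought that the long bonds to S1 and the small angle at sulfur would ease the boat. The forecaster expected that the dimethylamide group would stabilise both transition states alike. The forecaster expected that the gap would be smaller than in an all-carbon ring.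

Now the energies. The level is ωB97M-V/def2-TZVP//B3LYP-D3(BJ)/def2-SVP in the gas phase and the energies are given in electronic energy, unless something else is named; a barrier is counted from the reactant at its lowest located minimum. The blind forecast that the chair path would have the lower barrier holds: the barrier in electronic energy above the reactant at its lowest located minimum at ωB97M-V/def2-TZVP//B3LYP-D3(BJ)/def2-SVP in the gas phase on the boat path, 29.6 kcal/mol, is higher than that on the chair path, 22.9 kcal/mol. The size of the gap comes next. The blind forecast of 3.0 kcal/mol for the gap by which the chair path would lie below the other, both barriers taken in electronic energy above the reactant at its lowest located minimum at ωB97M-V/def2-TZVP//B3LYP-D3(BJ)/def2-SVP in the gas phase, came out 3.7 kcal/mol too small.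

The fork has its answer here. The chair path is favoured over the boat path, of the paths computed, and the barrier in electronic energy above the reactant at its lowest located minimum at ωB97M-V/def2-TZVP//B3LYP-D3(BJ)/def2-SVP in the gas phase of the chair path lies 6.7 kcal/mol below that of the boat path.

I still want to see each saddle point. Bond orders are Wiberg bond orders in the IAO basis and charges are IAO charges, at B3LYP-D3(BJ)/def2-SVP. I take the boat path now. C6-C8 has covered 39% of the way to its product bond order at the boat transition state, and S1-C5 has covered 57% of the way to its product bond order. I take the chair path the same way. C6-C8 has covered 44% of the way to its product bond order at the chair transition state, and S1-C5 has covered 51% of the way to its product bond order. The transition state is central in both paths. Side by side, one bond gives me a contrast: the share of its change in bond order that S1-C5 has made at the boat transition state, 57%, is larger than that at the chair transition state, 51%.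

I look at the charges next. The two paths are about the same in the charge on C6, the charge on C5 and the charge on C8, all at the transition state. S1 is the atom I check by itself: the calculation has -0.06 e on S1 at the boat transition state beside -0.04 e on S1 at the chair transition state.

What about the far end of the step? The reaction energy in electronic energy between the separate, relaxed molecules of the two sides at ωB97M-V/def2-TZVP//B3LYP-D3(BJ)/def2-SVP in the gas phase on the boat path, -2.9 kcal/mol, and that on the chair path, -2.9 kcal/mol, are about the same.

One last check. The barrier in electronic energy above the reactant at its lowest located minimum at B3LYP-D3(BJ)/def2-SVP in the gas phase on the chair path, 15.9 kcal/mol, is lower than that on the boat path, 21.7 kcal/mol.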